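The forecaster thought at once of a four-center addition with no catalyst and no ionic intermediate. I follow that thought before I touch a number.

What do the drawn structures say? Partner A is `[CH3:4]O`, which bears H4 and C4, and partner B is `C[C:5](N)=[O:6]`, which bears C5 and O6. The whole step is `O[CH3:4].C[C:5](N)=[O:6]>>C[C@@:5](N)([OH:6])[CH2:4]O`. I read the changes off the drawing. C4-C5 forms. H4-O6 forms. C4-H4 breaks. C5-O6 drops to a single bond. The four reacting atoms close a ring of four atoms at the transition state. The product is `C[C@@](N)(O)CO`.

Now the reasoning toward the barrier. The forecaster reasoned that such an addition should be costly, because the hydrogen would have to travel through a geometry of poor orbital overlap. It reasoned that the carbon-hydrogen bond to be cleaved would be strong and nonpolar. The forecaster argued that the nitrogen lone pair would delocalise into the carbonyl group and should make C5 a poorer target. It thought that the hydroxyl group on C4 would give the hydrogen some hydridic character, and it expected that help to be slight, but it was probably mistaken to count this as a help at all, since a hydrogen that goes to a carbonyl oxygen moves more like a proton. The barrier was therefore expected in the range of uncatalysed four-center additions to deactivated carbonyl groups.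

Then the place of the saddle point. The forecaster judged that the exchange of bonds should come out close to thermoneutral. It concluded that the transition state would sit in the middle of the path.

Then the lengths. The forecaster expected the new carbon-carbon contact to be long at the saddle point. The new bond from hydrogen to oxygen should still be clearly stretched, in the forecaster's view.

I commit to that and turn to the calculation. Geometry comes before energy. I start with the carbon-carbon contact. The optimised saddle point has C4-C5 at 2.27 Å at the transition state, on the way to C4-C5 at 1.55 Å at the product end of the path. On that distance, the blind forecast of 2.15 Å for C4-C5 at the transition state is 0.12 Å shorter than the calculated value and counts as a hit.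

Next the hydrogen. I ask where it sits between its two neighbours. The calculation finds H4-O6 at 1.16 Å and C4-H4 at 1.55 Å. The forecast of 1.35 Å for H4-O6 is 0.19 Å longer than the calculated value.

What moves along the reaction coordinate? The saddle point carries a single imaginary frequency of 2108i cm-1. Within that mode, C4-H4 makes up 57% of the stretching of the three forming and breaking bonds in the imaginary mode, and H4-O6 makes up 43% of the stretching of the three forming and breaking bonds in the imaginary mode.

How far have the bonds come? I need a convention here: bond orders are Wiberg bond orders in the IAO basis and charges are IAO charges, at B3LYP-D3(BJ)/def2-SVP. For the breaking bond, C4-H4 has made 69% of its change in bond order at the transition state. For the bond to oxygen, H4-O6 has made 50% of its change in bond order. For the carbon-carbon bond, C4-C5 has made 27% of its change in bond order. Over all of them, the three forming and breaking bonds have made 49% of their change in bond order on average. As for the place of the saddle point, the blind forecast that the transition state would be central holds: the transition state is central.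

Now the energy. One convention for it: what follows is electronic energy at ωB97M-V/def2-TZVP on geometries from B3LYP-D3(BJ)/def2-SVP in the gas phase wherever nothing else is named, with each barrier counted from the separated molecules. I ask what each partner pays to reach its shape. Computed, the electronic distortion energy of partner A at B3LYP-D3(BJ)/def2-SVP in the gas phase, 42.8 kcal/mol, is larger than that of partner B, 16.5 kcal/mol. The two distorted partners meet with an electronic interaction energy of 14.5 kcal/mol between the two distorted partners at the transition state at B3LYP-D3(BJ)/def2-SVP in the gas phase. That leads to the height itself. The climb comes out as a barrier in electronic energy above the separated molecules at ωB97M-V/def2-TZVP//B3LYP-D3(BJ)/def2-SVP in the gas phase that comes to 77.1 kcal/mol. Set against this height, the blind forecast of 62.0 kcal/mol for the barrier in electronic energy above the separated molecules at ωB97M-V/def2-TZVP//B3LYP-D3(BJ)/def2-SVP in the gas phase lies 15.1 kcal/mol under the calculated value.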